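As drawn, the reactant `C/[C:1](N)=[N:6]\[CH:2]=[CH:7]\O` is an open chain of four reacting atoms. C1 bears a methyl group and an amino group and is doubly bonded to N6. N6 is singly bonded to C2, and C2 is doubly bonded to C7, which bears a hydroxyl group. In the product `C[C:1]1(N)[N:6]=[CH:2][CH:7]1O` the two ends of the chain are joined, so a four-membered ring has closed. C1-C7 forms. C7-C2 drops to a single bond, C2-N6 rises to a double bond, and C1-N6 drops to a single bond. C1 then carries four single bonds: to the methyl group, to the amino group, to N6 and to C7.

From the structures alone, the forecaster reasoned that both ends of the chain would have to twist while the conjugation of the chain is given up. It reasoned that a small ring made from an open conjugated chain should lie well above that chain in energy, so the transition state was expected to look like the ring. The forecaster thought that the amino group stabilises the open chain through delocalisation, and that this loss should add to the cost. The forecaster judged that the two heteroatom substituents might ease the closure somewhat, but it expected the barrier to remain that of a demanding thermal closure. The forecaster pictured bond formation and the two rotations as a single motion, so it expected a path free of any hidden intermediate.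

Two conventions are needed to follow the path. On the energies, the level is B3LYP-D3(BJ)/def2-SVP in the gas phase and the energies are given in electronic energy, unless something else is named; a barrier is counted from the minimum at the reactant end of the path. On the bonding, by bond order is meant the Wiberg bond order in the IAO basis, by charge the IAO charge.

The quantity to watch from the reactant end is the contact between the two chain ends. On the climb, at 27% of the stretch of the path in which the bonds change the electronic energy at B3LYP-D3(BJ)/def2-SVP in the gas phase is 30.4 kcal/mol above the minimum at the reactant end of the path, with C1-C7 at 2.28 Å (bond order 0.19). What does the top of the path cost? The calculation places there a 36.7 kcal/mol barrier in electronic energy above the minimum at the reactant end of the path at B3LYP-D3(BJ)/def2-SVP in the gas phase. A single-point refinement on the same geometry yields a 34.6 kcal/mol barrier in electronic energy above the minimum at the reactant end of the path at ωB97M-V/def2-TZVP//B3LYP-D3(BJ)/def2-SVP in the gas phase. Regarding the height, the blind forecast of 42.0 kcal/mol for the barrier in electronic energy above the minimum at the reactant end of the path at B3LYP-D3(BJ)/def2-SVP in the gas phase was 5.3 kcal/mol too high.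

Where along the bond changes does this top lie? The transition state comes at 48% of the stretch of the path in which the bonds change. As to its position, the blind forecast that the transition state would be late does not hold: judged by how far the bond changes have come, the transition state is central.

Beyond the top, the same contact is again the thing to look at, now on the product side: at 77% of the stretch of the path in which the bonds change the electronic energy at B3LYP-D3(BJ)/def2-SVP in the gas phase is 28.8 kcal/mol above the minimum at the reactant end of the path, with C1-C7 at 1.78 Å (bond order 0.77). The blind forecast that the path would run in one stage holds: the path has a single stage.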